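`C=[CH:5][NH:6][CH:7](C)[NH:8]N`

Can you take me through this step, and tell me what two kinds of calculation give for its barrier?

Start with the drawing, where one carbon, C7, carries two nitrogens and a methyl group: `C=[CH:5][NH:6][CH:7](C)[NH:8]N>>[H]/[N:6]=[CH:7]\C.C=[CH:5][NH:8]N`. A carbon-nitrogen bond forms, two carbon-nitrogen bonds break and a carbon-nitrogen single bond becomes a double bond: this step and the other members of its class, steps that start from one molecule, taken from a public data set and computed anew, share this pattern of bonds. The sorting looks at the changing bonds and at which of them share an atom, at nothing beyond in the molecule; the members hold up to 10 non-hydrogen atoms.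

Let us read the reactant, `C=[CH:5][NH:6][CH:7](C)[NH:8]N`, atom by atom. C7 is a saturated carbon that holds one hydrogen, the methyl group, N6 and N8. N6 bears one hydrogen and links C7 to C5. C5 is a vinyl carbon: it bears one hydrogen and is double-bonded to a methylene end. N8 bears one hydrogen and a terminal amino group, which gives the reactant a hydrazine unit on C7.

Now the changes. The vinyl group passes from one nitrogen to the other: N6-C5 breaks and N8-C5 forms. C7-N8 breaks, and C7-N6 rises to a double bond. At the saddle point the reacting atoms form a ring of four atoms. The products are two molecules. In the imine `[H]/[N:6]=[CH:7]\C`, N6 now bears one hydrogen and its double bond, and C7 bears one hydrogen and the methyl group. In `C=[CH:5][NH:8]N`, N8 now bears the vinyl group beside its hydrogen and the amino group.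

On geometries from B3LYP-D3(BJ)/def2-SVP throughout: electronic energies in the gas phase, with barriers from the minimum at the reactant end of the path. Between B3LYP/def2-SVP and B3LYP-D3(BJ)/def2-SVP this step's barrier moves by -1.3 kcal/mol: from 73.5 kcal/mol to 72.2 kcal/mol. For that change the class's median is -0.7 kcal/mol over 162 steps computed alike; eight of ten lie between -1.6 kcal/mol and +0.2 kcal/mol; this step lies inside that span. The class's median move, -0.7 kcal/mol, is smaller than the allowance, so it is the allowance that counts; the barrier at B3LYP-D3(BJ)/def2-SVP of a next step computed alike is estimated by its barrier at B3LYP/def2-SVP with the class's median added, give or take 0.9 kcal/mol: it held in eight of ten or more of these steps. This step's own barriers, 73.5 kcal/mol at B3LYP/def2-SVP and 72.2 kcal/mol at B3LYP-D3(BJ)/def2-SVP, differ by 1.3 kcal/mol; with the median added the sum reads 72.8 kcal/mol and misses by 0.6 kcal/mol: within the allowance. This step belongs to the 162 steps counted.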